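I start with the drawings. One reaction is `CCOC(=O)/[CH:2]=[CH:8]/[O:1][CH2:6][C:9]#[CH:7]>>CCOC(=O)[C@H:2]([CH:7]=[C:9]=[CH2:6])[CH:8]=[O:1]`. The other is `Clc1ccccc1/[CH:2]=[CH:8]/[O:1][CH2:6][C:9]#[CH:7]>>Clc1ccccc1[C@@H:2]([CH:7]=[C:9]=[CH2:6])[CH:8]=[O:1]`. In each, O1 links C8 to C6, C6 is bonded to C9, and C9 is triple-bonded to C7. C8 is double-bonded to C2. C2-C7 forms and O1-C6 breaks. C8-O1 and C6-C9 rise to double bonds, C7-C9 drops to a double bond, and C2-C8 drops to a single bond. The reacting atoms form a ring of six atoms at the transition state. Now the change. C2 carries the ethoxycarbonyl group in one member and the 2-chlorophenyl group in the other. That group sits directly on an atom that gains a bond. Nothing else differs.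

What should that do? The forecaster pictured partial negative charge spread over O1, C8 and C2 in the transition state. It reasoned that a group on C2 able to delocalize this charge would stabilize the transition state. The ester group should do this strongly through its carbonyl. The forecaster thought the ortho chlorine would twist the aryl ring and weaken its overlap. It also expected conjugation in the ester reactant to cancel part of the benefit. The forecaster concluded that the ethoxycarbonyl member would have the lower barrier, and it guessed a size for the gap.

What follows is electronic energy at ωB97M-V/def2-TZVP on geometries from B3LYP-D3(BJ)/def2-SVP in the gas phase wherever nothing else is named, with each barrier counted from the reactant at its lowest located minimum. On the direction of the effect: the blind forecast that the ethoxycarbonyl member would have the lower barrier does not hold: the barrier in electronic energy above the reactant at its lowest located minimum at ωB97M-V/def2-TZVP//B3LYP-D3(BJ)/def2-SVP in the gas phase for the ethoxycarbonyl member, 34.7 kcal/mol, is higher than that for the 2-chlorophenyl member, 31.5 kcal/mol. The blind forecast of 2.0 kcal/mol for the gap by which the ethoxycarbonyl member would lie below the other, both barriers taken in electronic energy above the reactant at its lowest located minimum at ωB97M-V/def2-TZVP//B3LYP-D3(BJ)/def2-SVP in the gas phase, came out 5.2 kcal/mol too large. Across the pair, the barrier in electronic energy above the reactant at its lowest located minimum at ωB97M-V/def2-TZVP//B3LYP-D3(BJ)/def2-SVP in the gas phase of the 2-chlorophenyl member lies 3.2 kcal/mol below that of the ethoxycarbonyl member.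

I turn to the two transition states. C2 bears the change, and I ask about C2-C7, then O1-C6. The bond orders are of Wiberg's kind, in the IAO basis, at B3LYP-D3(BJ)/def2-SVP. The two members are about the same in the mean share of their change in bond order that the two forming and breaking bonds have made, the share of its change in bond order that C2-C7 has made, the share of its change in bond order that O1-C6 has made and the synchronicity, all at the transition state. As for the position on the path, the transition state is early in both members.

Next I go to where the step ends. The reaction energy in electronic energy between the separate, relaxed molecules of the two sides at ωB97M-V/def2-TZVP//B3LYP-D3(BJ)/def2-SVP in the gas phase for the 2-chlorophenyl member, -20.3 kcal/mol, is lower than that for the ethoxycarbonyl member, -15.7 kcal/mol.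

One check remains: the barriers at the level of the geometries. The barrier in electronic energy above the reactant at its lowest located minimum at B3LYP-D3(BJ)/def2-SVP in the gas phase for the ethoxycarbonyl member, 30.2 kcal/mol, is higher than that for the 2-chlorophenyl member, 27.1 kcal/mol.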